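What sits at the reacting atoms in `FC(F)(F)[C:1]#[CH:4].C[BH:8]C>>C[B:8](C)/[CH:4]=[CH:1]/C(F)(F)F`? In the alkyne, C1 carries a trifluoromethyl group, and C4, joined to C1 by the triple bond, carries one hydrogen. In the borane, B8 carries two methyl groups and the hydrogen H8.

The step drawn here, read from left to right, is a hydroboration of an alkyne by a free monomeric borane, boron and hydrogen adding to one side over four centres.

Which bonds change between these atoms? The B8-H8 bond breaks. The bond C4-B8 forms, and the bond C1-H8 forms. The link C4-C1 is triple in the alkyne and double in the product.

What does each reacting atom bear in the product? B8 now bears C4 in place of H8. C4 bears B8 and its original hydrogen, and C1 bears the former H8 and the trifluoromethyl group.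

Counted from the separated molecules: electronic energies, gas phase, geometries from B3LYP-D3(BJ)/def2-SVP throughout.

The barrier of this step: 2.3 kcal/mol at B3LYP-D3(BJ)/def2-SVP; 6.4 kcal/mol at B3LYP-D3(BJ)/def2-TZVP; the move, +4.1 kcal/mol.

The 67 steps of its class computed alike show +4.1 kcal/mol in the median for that change, eight of ten between +3.5 kcal/mol and +5.6 kcal/mol: this step lies inside that span.

What carries over to a next step computed alike is the barrier at B3LYP-D3(BJ)/def2-SVP plus the class's median, with an allowance of 1.5 kcal/mol, as an estimate of the barrier at B3LYP-D3(BJ)/def2-TZVP: eight of ten or more of the counted steps lay inside.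

With nothing added this step's barriers at B3LYP-D3(BJ)/def2-SVP and at B3LYP-D3(BJ)/def2-TZVP lie 4.1 kcal/mol apart; adding the median gives 6.4 kcal/mol and leaves 0.0 kcal/mol: within the allowance.

This step belongs to the 67 steps counted.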